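`C[c:6]1o[cH:2][c:3](O)[c:8]1O`

The drawing has a methyl group on C6, hydroxyl groups on C3 and C8, and one hydrogen on C2, all on a single furan ring: `C[c:6]1o[cH:2][c:3](O)[c:8]1O>>C[C:6]12O[CH:2]1[C:3](O)=[C:8]2O`. The steps of one class all share one pattern of changing bonds between the same elements; in this step a carbon-carbon bond forms, an aromatic carbon-carbon bond becomes a double bond, two aromatic carbon-carbon bonds become single bonds and two aromatic carbon-oxygen bonds become single bonds; the members are steps that start from one molecule, taken from a public data set and computed anew. Membership goes by the changing bonds and by which of them share an atom, not by what else the molecule bears; the largest member has 10 non-hydrogen atoms.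

The reactant has one five-membered ring of four carbons and one oxygen. The oxygen stands between C6 and C2, and these two carbons have no bond to each other in the reactant. C3 is the ring neighbour of C2, C8 is the ring neighbour of C6, and C3 and C8 are bonded to each other. The new bond C6-C2 forms across the ring and joins the two carbons that flank the oxygen. C8-C3 rises to a double bond. C8-C6 drops to a single bond, and C3-C2 drops to a single bond as well. The product has two rings that share C6-C2: a three-membered ring of C6, C2 and the oxygen, and a four-membered carbon ring of C6, C2, C3 and C8. C6 now bears the methyl group, the oxygen, C2 and C8, and C2 bears its hydrogen, the oxygen, C3 and C6. The double bond C8-C3 carries a hydroxyl group at each end.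

Measured from the minimum at the reactant end of the path, the two barriers share one level, B3LYP-D3(BJ)/def2-SVP in the gas phase, which also gave geometries and harmonic frequencies; in this class one molecule passes through the saddle point. A barrier with zero-point energy is the electronic barrier plus the change in the energy that vibrations retain at absolute zero. For this step the calculation gives 95.0 kcal/mol in electronic energy and 92.4 kcal/mol with zero-point energy: its correction is -2.6 kcal/mol. Counted over 57 of the class's steps, the correction has a median of -2.8 kcal/mol; the middle four fifths reach from -3.2 kcal/mol to -2.1 kcal/mol; the step told here lies inside that range. To estimate a further step of this class, take 2.8 kcal/mol off its electronic barrier and expect to be within 0.7 kcal/mol, as for at least four in five counted steps. Here: 95.0 kcal/mol less 2.8 kcal/mol leaves 92.2 kcal/mol, against 92.4 kcal/mol computed: 0.2 kcal/mol apart, inside the margin.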